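A: Take the drawn reactant, `C[C@:4]1(c2ccccn2)[CH2:6][O:2][C:8]1=O`. C4 carries a methyl group and a pyridine ring, bonded through the ring carbon next to the nitrogen. C6 is a methylene carbon with O2 on it. C8 is a carbonyl carbon, and O2 is its ester oxygen.

B: So the ester is cyclic. How many atoms are in that ring?

A: Four: C4, C6, O2 and C8, linked in that sequence, with C8 bonded back to C4. C4 is also a stereocentre as drawn.

B: And what does it become?

A: The step is `C[C@:4]1(c2ccccn2)[CH2:6][O:2][C:8]1=O>>C[C:4](c1ccccn1)=[C:8]=O.[CH2:6]=[O:2]`.

B: Name the products for me.

A: One is a ketene, `C[C:4](=[C:8]=O)c1ccccn1`, holding C4 and C8, with the methyl group and the pyridine ring still on C4. The other is formaldehyde, `[CH2:6]=[O:2]`, made of C6 and O2.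

B: Which bonds go?

A: C4-C6 breaks and O2-C8 breaks. Those are two bonds on opposite edges of the ring, and they share no atom. No new bond joins atoms that were apart.

B: What about the two ring bonds that remain?

A: C4-C8 rises to a double bond, and C6-O2 rises to a double bond. C8 keeps its carbonyl oxygen, so it ends up with two double bonds. C4 ends up with three neighbours and is no stereocentre in the ketene.

B: Any formal charges on either side?

A: None; the reactant and both products are neutral as drawn. The pyridine nitrogen is bonded to no labelled atom, and its ring is the same on both sides.

B: Then one ring comes apart into two neutral molecules. How high is the barrier for that?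

A: Energies are electronic, at B3LYP-D3(BJ)/def2-SVP; the barrier is counted from the minimum at the reactant end of the path; each number in a solvent rests on single points at the gas-phase geometries and is set against the gas phase; 0.5 kcal/mol or less counts as about the same.

A: The step has a barrier of 57.2 kcal/mol in the gas phase.

B: The conductor-like model raises the barrier by 1.1 kcal/mol in acetonitrile and raises it by 0.6 kcal/mol in toluene.

A: SMD raises the barrier by 1.5 kcal/mol in acetonitrile and raises it by 1.1 kcal/mol in toluene.

B: For each solvent the two continuum models, the conductor-like one and SMD, give barriers within 0.5 kcal/mol of each other.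

A: By charge is meant the IAO charge.

B: The labelled atoms are C4, C6, O2 and C8, the ring atoms of the reactant as drawn, where C4-C6 and O2-C8 break and C4-C8 and C6-O2 rise to double bonds.

A: Signs aside, the labelled atoms bear 0.16 e more charge at the transition state than at the reactant end of the path.

A: Of every 100 of the 2,962 steps computed alike whose labelled atoms bear over 0.10 e more charge, signs aside, at the transition state, acetonitrile in the conductor-like model lowers the barrier in 71, leaves it about the same in 20 and raises it in 9: this step is one of the 9 with the higher barrier; in SMD acetonitrile raises this step's barrier.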